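Let us read the bonds that change straight off the drawing: `C[CH:4](O)CC(N)[C:3](N)=[O:1]>>C[C:4]1(O)CC(N)[C:3]1(N)[OH:1]`. We have an open chain with a primary amide at one end and a secondary alcohol near the other, and the product is a four-membered carbon ring that carries two hydroxyl groups and two amino groups. C4-C3 forms, O1-H4 forms and C4-H4 breaks.

Reactant end of the path, transition state, product end: in that order, the named atoms' IAO charges, at B3LYP-D3(BJ)/def2-SVP, in e: C4 0.11, -0.13, 0.21; H4 0.14, 0.35, 0.33; O1 -0.52, -0.48, -0.53; C3 0.42, 0.43, 0.32. C4 is the carbinol carbon of the chain, with a methyl group, a hydroxyl group and a methylene group on it, and C4 is more negative at the transition state than at either end of the path: by 0.24 e than at the reactant end, by 0.34 e than at the product end. H4 is the hydrogen on that same carbon in the open chain and sits on the former amide oxygen in the ring; among the named atoms H4 has become more positive by 0.21 e on the way to the transition state, more than any other.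

Again reactant end, transition state, product end of the path: the Wiberg orders (IAO basis, at B3LYP-D3(BJ)/def2-SVP) of the bonds that change: C4-C3 0.00, 0.21, 0.91; O1-H4 0.00, 0.67, 0.87; C4-H4 0.92, 0.13, 0.00; C3-O1 1.69, 1.16, 0.95. For the carbon-hydrogen bond at the carbinol centre and the ring-closing bond to the amide carbon C3, the calculation finds that at the transition state C4-H4, which breaks, has gone through 86% of its change in bond order, the most among the bonds that form or break, and C4-C3, which forms, through 23%, the least. The synchronicity at the transition state is 0.68: it is counted only over the bonds that form or break (C4-C3, O1-H4 and C4-H4), not over those that only change their order, and 1 would mean that all of them have gone through the same share of their change in bond order. Added up over the changing bonds that end at one atom, the Wiberg orders at the reactant end of the path, at the transition state and at the product end come to: C4 (C4-C3 and C4-H4): 0.92, 0.34, 0.91, lowest at the transition state; H4 (O1-H4 and C4-H4): 0.92, 0.80, 0.87, at the transition state neither lowest nor highest by as much as 0.10. Of every 100 named atoms, in the steps computed for this set as this one was, that have two or more changing bonds and are more negative at the transition state than at either end of the path, the sum of these bonds' orders is lowest at the transition state, by 0.10 or more against both ends, in 95, neither lowest nor highest by that much in 5, and highest in 0; C4 is one of the 95 with the lowest sum at the transition state. With the four reacting atoms C4, H4, O1 and C3 closed into a ring at the saddle point, we get from the calculation a barrier of 82.5 kcal/mol in electronic energy above the minimum at the reactant end of the path at ωB97M-V/def2-TZVP//B3LYP-D3(BJ)/def2-SVP in the gas phase.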